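In `C[Si:8](C)(C)[CH2:7][C:3](CC1CC1)=[O:4]>>C[Si:8](C)(C)[O:4][C:3](CC1CC1)=[CH2:7]`, a trimethylsilyl group sits on the methylene carbon C7, and C7 is bonded to the carbonyl carbon C3. As drawn, from left to right, this step is a 1,3-shift of a silyl group from carbon to oxygen. The reactant `C[Si:8](C)(C)[CH2:7][C:3](CC1CC1)=[O:4]` is a ketone. Its carbonyl carbon C3 carries three partners: the oxygen O4 by a double bond, C7 by a single bond, and another methylene group by a single bond. That other methylene group joins a cyclopropyl ring, a ring of three carbon atoms. Si8 carries three methyl groups and C7, which makes four carbon atoms around it on the left side of the arrow. The product `C[Si:8](C)(C)[O:4][C:3](CC1CC1)=[CH2:7]` is a silyl enol ether. Si8-O4 is the new bond on this side and Si8-C7 is gone, so Si8 carries three methyl groups and O4. O4 bridges C3 and Si8. C7-C3 rises to a double bond, and C3-O4 drops to a single bond. C7 now stands as a terminal methylene end, bonded to C3 alone among the heavy atoms. The energies are electronic, in the gas phase; by reaction energy is meant the difference between the reactant and the product, each at its lowest located minimum; both levels are run on one set of geometries, from B3LYP-D3(BJ)/def2-SVP. From B3LYP-D3(BJ)/def2-SVP to ωB97M-V/def2-TZVP this step's reaction energy goes from -7.6 kcal/mol to -9.6 kcal/mol: a shift of -2.0 kcal/mol. Within the class, over 203 counted steps, the shift has its median at -1.8 kcal/mol; -2.6 kcal/mol to -0.4 kcal/mol holds eight of ten; among those counted, this step lies inside that span. With a further step of this class in hand, the class's rule gives its reaction energy at ωB97M-V/def2-TZVP as the one at B3LYP-D3(BJ)/def2-SVP less 1.8 kcal/mol, allowing 1.4 kcal/mol, as far as that span reaches from the median; such a margin covers the move from one level to the other and says nothing of the error left at the second. Worked on this step, -7.6 kcal/mol less 1.8 kcal/mol makes -9.4 kcal/mol, against -9.6 kcal/mol at ωB97M-V/def2-TZVP; 0.2 kcal/mol apart, inside the margin.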